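`CC(=O)[N-:1]/[N+:7](C)=[N:6]/C.COC(=O)[CH:2]=[CH2:3]>>COC(=O)[C@H:2]1[N:1](C(C)=O)[N:7](C)[N:6](C)[CH2:3]1`

`CC(=O)[N-:1]/[N+:7](C)=[N:6]/C.C[CH:2]=[CH2:3]>>CC(=O)[N:1]1[N:7](C)[N:6](C)[CH2:3][C@H:2]1C`

The two reactions shown share their class: either one, taken from left to right as drawn, is a 1,3-dipolar cycloaddition of an azimine to an alkene.

Both reactions start from the same azimine, a chain of three nitrogens in the order N1, N7, N6. An acetyl group stands on N1, and one methyl group each on N7 and N6; N1 carries a formal negative charge, N7 a formal positive charge, and N7 is double-bonded to N6. Beside this azimine, the left-hand side of the methoxycarbonyl member and of the methyl member holds a terminal alkene, with its double bond between C2 and C3 and with C3 as the methylene end. The right-hand side of each holds a single molecule with a ring of five atoms, running N1, N7, N6, C3, C2 and back to N1. In both members two bonds form, N6-C3 and N1-C2. The double bonds between N6 and N7 and between C3 and C2 are gone: N6-N7 drops to a single bond, and C3-C2 drops to a single bond. The formal charges on N1 and N7 are gone as well. The one group that is changed is the group on C2: methoxycarbonyl in the methoxycarbonyl member, methyl in the methyl member. On both sides it sits directly on C2, an atom whose bonds change: on the left-hand side an alkene carbon, on the right-hand side a ring carbon bonded to N1 and C3.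

The four reaction energies are electronic energies, computed for the gas phase; for both members the reaction energy is taken between the separate, relaxed molecules of the two sides, right-hand side less left-hand side; lower means further towards the negative; at 1.0 kcal/mol or less apart, two reaction energies are too close to call; reactants and products keep the structures optimised at B3LYP-D3(BJ)/def2-SVP, at whichever level their energy is computed.

The methoxycarbonyl member has a reaction energy of -48.2 kcal/mol at M06-2X/def2-TZVP, the methyl member one of -50.7 kcal/mol; the difference comes to 2.5 kcal/mol, and the lower value belongs to the methyl member.

For the reaction energy at ωB97M-V/def2-TZVP the calculation returns -50.2 kcal/mol for the methoxycarbonyl member and -52.2 kcal/mol for the methyl member; the two differ by 2.0 kcal/mol, with the methyl member the lower.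

The methyl member's reaction energy less the methoxycarbonyl member's equals the energy of an exchange on paper, in which the methyl member's reaction runs forwards and the methoxycarbonyl member's backwards.

The methoxycarbonyl member's reaction energy shifts by -2.0 kcal/mol between M06-2X/def2-TZVP and ωB97M-V/def2-TZVP; the methyl member's shifts by -1.5 kcal/mol; with its sign, the difference is -2.5 kcal/mol before and -2.0 kcal/mol after the change, 0.5 kcal/mol apart.

Within the class (289 counted pairs from 214 reactions), one reaction energy shifts by 2.0 kcal/mol and a pair's difference by 0.4 kcal/mol (median sizes); in eight pairs out of ten the difference changes by 0.7 kcal/mol at most; of 215 pairs with a lower member at M06-2X/def2-TZVP, that member is still the lower at ωB97M-V/def2-TZVP in 208, the other one in none, and the call is too close in 7; this pair was itself counted.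

Given a further pair from this class, carry the difference at M06-2X/def2-TZVP over unchanged; eight times out of ten the difference at ωB97M-V/def2-TZVP lies within 0.7 kcal/mol of that; in 208 of the 215 ranked pairs the lower member stays the same; the 0.4 kcal/mol of a difference compares with 2.0 kcal/mol for a reaction energy on its own: at least double; the 0.7 kcal/mol reflects how the differences scatter, not how accurate either level is.

Carried over unchanged, this pair's difference would be off by 0.5 kcal/mol, within the 0.7 kcal/mol allowed; the ranking is the same both times: the methyl member lies lower at M06-2X/def2-TZVP and at ωB97M-V/def2-TZVP.

How often such an estimate holds was counted on some computed cases of the class; for further cases it may hold less often.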